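Student: In this rearrangement, which of the two sigma bonds goes first, and how high is the hill?

Start with what is drawn. The reactant is `c1cc(/[CH:6]=[CH:3]\[CH2:9][O:1][CH:2]=[CH2:7])ccn1`. An oxygen atom, O1, joins two pieces. On one side it carries a vinyl group made of C2 and the terminal methylene C7. On the other side it is bonded to the methylene C9, which continues through C3 into the double bond to C6. C6 bears the pyridine ring, attached through the ring carbon opposite the nitrogen, and the double bond between C3 and C6 is drawn cis. The product is `c1cc([C@H:6]([CH2:7][CH:2]=[O:1])[CH:3]=[CH2:9])ccn1`. Comparing the two drawings tells you what must happen. C7-C6 forms. O1-C9 breaks. C2-O1 rises to a double bond, giving the aldehyde, and C9-C3 rises to a double bond, giving the new terminal vinyl group. C7-C2 drops to a single bond, and C3-C6 drops to a single bond. C6 ends as a stereocentre that carries the pyridyl ring. At the transition state the reacting atoms form a ring of six atoms, and the path followed here is the boat.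

Before looking at any number, consider what a forecaster who saw only the structures made of this. The forecaster reasoned that the two bond changes are coupled through the cyclic array of six electrons, so it expected a single stage with no intermediate. The forecaster argued that the oxygen terminus lets go of C9 readily, and that the pyridyl group on C6 could support the character developing there while C7 is still distant, so the carbon-oxygen bond should change before the carbon-carbon bond. The forecaster thought the boat arrangement would cost more than a chair, and it guessed the barrier accordingly. The forecaster judged that the transition state would be central.

Now walk the path from the reactant end. Two conventions come first. On energies, what follows is electronic energy at B3LYP-D3(BJ)/def2-SVP in the gas phase wherever nothing else is named, with each barrier counted from the minimum at the reactant end of the path. On bonding, by bond order is meant the Wiberg bond order in the IAO basis.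

Look first at how distant C7 and C6 are at the start of the stretch, and at the state of the ether bond: at 1% of the stretch of the path in which the bonds change the electronic energy at B3LYP-D3(BJ)/def2-SVP in the gas phase is 17.3 kcal/mol above the minimum at the reactant end of the path, with C7-C6 at 2.81 Å (bond order 0.02), O1-C9 at 1.50 Å (0.87).

Next, turn to the middle of the stretch and look at the same two bonds again: at 50% of that stretch the energy is 32.5 kcal/mol, with C7-C6 at 2.38 Å (bond order 0.38), O1-C9 at 2.13 Å (0.24).

Where does the saddle point sit between these? In the calculation, the transition state lies at 40% of the stretch of the path in which the bonds change. The blind forecast that the transition state would be central holds: judged by how far the bond changes have come, the transition state is central.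

Now the sequence of the two sigma bonds. The forecast that O1-C9 would change before C7-C6 along the path holds: along the path O1-C9 changes before C7-C6.

As for the number of stages, the forecast that the path would run in one stage holds: along the path the bonds change in one stage.

That leaves your second question, the height of the hill. The top of this path corresponds to a barrier in electronic energy above the minimum at the reactant end of the path at B3LYP-D3(BJ)/def2-SVP in the gas phase that comes to 33.5 kcal/mol. A single-point energy on the same geometries yields a barrier in electronic energy above the minimum at the reactant end of the path at ωB97M-V/def2-TZVP//B3LYP-D3(BJ)/def2-SVP in the gas phase that comes to 40.5 kcal/mol. Concerning the height at the level of the geometry, the blind forecast of 32.0 kcal/mol for the barrier in electronic energy above the minimum at the reactant end of the path at B3LYP-D3(BJ)/def2-SVP in the gas phase was 1.5 kcal/mol too low, which counts as a hit.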